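Both reactions start from the same diazo ketone, `CC(=O)C=[N+]=[N-]`, and both join it to a nitrile. The methoxymethyl member is drawn as `CC(=O)[CH:8]=[N+:3]=[N-:4].COC[C:5]#[N:7]>>COC[C:5]1=[N:7][N:4]=[N:3][C@@H:8]1C(C)=O`, and the oxazol-2-yl member as `CC(=O)[CH:8]=[N+:3]=[N-:4].c1coc([C:5]#[N:7])n1>>CC(=O)[C@@H:8]1[N:3]=[N:4][N:7]=[C:5]1c1ncco1`. In each, the diazo carbon C8 bonds to the nitrile carbon C5 and the terminal nitrogen N4 bonds to the nitrile nitrogen N7. Two bonds form, C8-C5 and N4-N7, and a ring of five atoms closes. The one change is the group on C5: methoxymethyl in `COC[C:5]#[N:7]`, oxazol-2-yl in `[N:7]#[C:5]c1ncco1`. C5 gains a bond, and the group sits directly on it. What does this exchange do to the barrier? And which of the two new bonds differs between the members at the transition state?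

Barriers are counted from the separated molecules; unless something else is named they are given in electronic energy, in the gas phase, at ωB97M-V/def2-TZVP//B3LYP-D3(BJ)/def2-SVP. In the calculation, from the oxazol-2-yl member to the methoxymethyl member the barrier in electronic energy above the separated molecules at ωB97M-V/def2-TZVP//B3LYP-D3(BJ)/def2-SVP in the gas phase goes up by 2.9 kcal/mol, from 20.5 kcal/mol to 23.4 kcal/mol.

For the bonds at each transition state, the bond orders are of Wiberg's kind, in the IAO basis, at B3LYP-D3(BJ)/def2-SVP. C8-C5 is the new bond at the carbon that carries the changed group, and the question about distance begins there. The optimised structures have 1.96 Å for C8-C5 and 2.20 Å for N4-N7 at the transition state of the methoxymethyl member and 1.95 Å for C8-C5 and 2.27 Å for N4-N7 at the transition state of the oxazol-2-yl member. The two members are about the same in the C8-C5 distance, the share of its change in bond order that C8-C5 has made and the share of its change in bond order that N4-N7 has made, all at the transition state. Now N4-N7, the other new bond. N4-N7 at the transition state of the methoxymethyl member, 2.20 Å, is shorter than that bond at the transition state of the oxazol-2-yl member, 2.27 Å. Within a single member, which of the two new bonds has come further? At the transition state of the oxazol-2-yl member, C8-C5 is further along than N4-N7. Where does each transition state lie along the path? The transition state is early in both members.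

The step ends at `COCC1=NN=N[C@@H]1C(C)=O` for the methoxymethyl member and `CC(=O)[C@@H]1N=NN=C1c1ncco1` for the oxazol-2-yl member. On the computed energies, the reaction energy in electronic energy between the separate, relaxed molecules of the two sides at ωB97M-V/def2-TZVP//B3LYP-D3(BJ)/def2-SVP in the gas phase for the oxazol-2-yl member, -12.5 kcal/mol, is lower than that for the methoxymethyl member, -9.4 kcal/mol. The same two structures carry a second pair of barriers: the barrier in electronic energy above the separated molecules at B3LYP-D3(BJ)/def2-SVP in the gas phase for the methoxymethyl member, 19.1 kcal/mol, is higher than that for the oxazol-2-yl member, 17.6 kcal/mol.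

How does the N4-N7 distance at the transition state stand beside the barrier? In this pair the lower barrier in electronic energy above the separated molecules at ωB97M-V/def2-TZVP//B3LYP-D3(BJ)/def2-SVP in the gas phase goes with the longer N4-N7 distance at the transition state.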